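The cyclobutyl member: `C[C@@H:6]1[CH:9]=[C:8](C2CCC2)[O:7]1>>C/[CH:6]=[CH:9]/[C:8](C1CCC1)=[O:7]`. The (trimethylsilyl)methyl member: `C[Si](C)(C)C[C:8]1=[CH:9][C@H:6](C)[O:7]1>>C[Si](C)(C)C[C:8](/[CH:9]=[CH:6]/C)=[O:7]`. Taken from left to right as drawn, the one reaction is a four-electron ring opening of a 2H-oxete and so is the other.

The cyclobutyl member carries a cyclobutyl ring on C8, and the (trimethylsilyl)methyl member carries a (trimethylsilyl)methyl group on that atom. On the left-hand side of each reaction stands a four-membered oxygen heterocycle with one carbon-carbon double bond inside the ring and a methyl group on its saturated carbon. In ring order the atoms are O7, C8, C9 and C6, and the ring double bond joins C8 and C9. On the right-hand side stands an open-chain ketone with a trans carbon-carbon double bond. The same bonds change in both members. O7-C6 breaks, which opens the ring and leaves O7 bonded to C8 alone. O7-C8 rises to a double bond, the carbonyl of the ketone. C9-C6 rises to a double bond, and C8-C9 drops to a single bond. The varied group is bonded directly to C8 on both sides, an atom whose bonds change: a ring atom next to O7 and C9 on the left-hand side, the carbonyl carbon on the right-hand side. In the cyclobutyl member a ring carbon of the cyclobutyl group makes that attachment; in the (trimethylsilyl)methyl member a methylene carbon makes it, and the silicon sits on that methylene carbon.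

Lower means further towards the negative; at 1.0 kcal/mol or less apart, two reaction energies are too close to call; one definition serves both members: right-hand side less left-hand side, taken between the reactant and the product, each at its lowest located minimum; the four numbers rest on the structures optimised at B3LYP-D3(BJ)/def2-SVP; gas phase and electronic energy are common to the four reaction energies. At M06-2X/def2-TZVP the reaction energy of the cyclobutyl member is -23.5 kcal/mol and that of the (trimethylsilyl)methyl member -24.9 kcal/mol: a difference of 1.4 kcal/mol, and the (trimethylsilyl)methyl member lies lower. For the reaction energy at ωB97M-V/def2-TZVP the calculation returns -23.7 kcal/mol for the cyclobutyl member and -24.9 kcal/mol for the (trimethylsilyl)methyl member, so that the (trimethylsilyl)methyl member lies 1.2 kcal/mol lower. The difference, the (trimethylsilyl)methyl member's reaction energy less the cyclobutyl member's, is itself a reaction energy: that of a formal exchange, the (trimethylsilyl)methyl member's reaction run forwards and the cyclobutyl member's run backwards. The cyclobutyl member's reaction energy shifts by -0.2 kcal/mol between M06-2X/def2-TZVP and ωB97M-V/def2-TZVP; the (trimethylsilyl)methyl member's shifts by 0.0 kcal/mol; that takes the difference from -1.4 kcal/mol to -1.2 kcal/mol: a change of 0.2 kcal/mol. From 264 reactions of this class 368 pairs were formed and counted: signs aside, the median is 0.3 kcal/mol for a reaction energy's shift and 0.4 kcal/mol for a difference's change, and 0.8 kcal/mol bounds the change in eight pairs out of ten; a lower member can be named at M06-2X/def2-TZVP in 296 pairs: at ωB97M-V/def2-TZVP the same member is lower in 280, the other in none, and the call is too close in 16; that count includes this pair. For a pair of the class that was not counted, carry the difference at M06-2X/def2-TZVP over unchanged; eight times out of ten the difference at ωB97M-V/def2-TZVP lies within 0.8 kcal/mol of that; in 280 of the 296 ranked pairs the lower member stays the same; in this class one reaction energy alone shifts no more than a difference changes: 0.3 kcal/mol against 0.4 kcal/mol in the median; what is measured is the change of level, not the error of either level. In this pair the difference changes by 0.2 kcal/mol, within the rule's 0.8 kcal/mol; the (trimethylsilyl)methyl member stays the lower member, at M06-2X/def2-TZVP and at ωB97M-V/def2-TZVP.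

How often such an estimate holds was counted on some computed cases of the class; for further cases it may hold less often.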